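Let us put the step on the board, `Fc1c(F)c(F)c([N:5]=[N+:3]=[N-:9])c(F)c1F.C/[CH:7]=[CH:1]/C=O>>C[C@@H:7]1[N:5](c2c(F)c(F)c(F)c(F)c2F)[N:3]=[N:9][C@H:1]1C=O`, and start with the bonds. Two bonds have to be made: N5-C7 and N9-C1. Nothing on the drawing breaks outright, and C7-C1 and N5-N3 each drop to a single bond. N5 is the azide nitrogen attached to the ring with its five fluorines, N9 is the terminal nitrogen, and N3 stands between them. C7 carries the methyl group and C1 carries the carbonyl group. On the right-hand side, C7, N5, N3, N9 and C1 make up a five-membered ring.

The step drawn here, read from left to right, is a 1,3-dipolar cycloaddition of an azide to an alkene.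

What we need next is a saddle point. The calculation locates it, and the minima on both sides, at B3LYP-D3(BJ)/def2-SVP, the geometry's own level. Its shape is s-cis: the oxygen of the carbonyl group on C1 stands on the same side of its bond to C1 as the double bond C7-C1. We also have M06-2X/def2-TZVP and ωB97M-V/def2-TZVP, and each of these is a single point on those same structures. Two questions are open. What does going to each of these levels do to the barrier? And how high is the barrier at each one?

We need one convention on the board: unless the sentence names something else, read every energy as electronic energy at B3LYP-D3(BJ)/def2-SVP in the gas phase and every barrier as measured from the separated molecules.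

We take the shifts ahead of the barriers, one single-point level at a time. Beginning with the first of the pair, from B3LYP-D3(BJ)/def2-SVP to M06-2X/def2-TZVP//B3LYP-D3(BJ)/def2-SVP the barrier, counted from the separated molecules, rises by 9.4 kcal/mol; both barriers are in electronic energy in the gas phase. Turning to the second, from B3LYP-D3(BJ)/def2-SVP to ωB97M-V/def2-TZVP//B3LYP-D3(BJ)/def2-SVP the barrier, counted from the separated molecules, rises by 6.4 kcal/mol; both barriers are in electronic energy in the gas phase.

Now we write down the heights themselves, and for this saddle point one set of structures, the saddle point and the minima on both sides as optimised at B3LYP-D3(BJ)/def2-SVP, gives a barrier in electronic energy above the separated molecules in the gas phase of 10.6 kcal/mol at B3LYP-D3(BJ)/def2-SVP, 20.0 kcal/mol at M06-2X/def2-TZVP and 17.0 kcal/mol at ωB97M-V/def2-TZVP.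

One quantity remains for us, the energy of the whole step from the reactants to the product. In the calculation the step has a -22.9 kcal/mol reaction energy between the separate, relaxed molecules of the two sides, in electronic energy at B3LYP-D3(BJ)/def2-SVP in the gas phase. Next to it we write a -22.3 kcal/mol reaction energy between the separate, relaxed molecules of the two sides, in electronic energy at M06-2X/def2-TZVP//B3LYP-D3(BJ)/def2-SVP in the gas phase. The third entry on our board is a -26.6 kcal/mol reaction energy between the separate, relaxed molecules of the two sides, in electronic energy at ωB97M-V/def2-TZVP//B3LYP-D3(BJ)/def2-SVP in the gas phase.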